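`CO[C:6]1=[C:3](c2ncco2)[CH2:2][C:9](=O)[O:8][CH2:1]1`

A methoxy group sits on C6 and an oxazole ring, joined through the carbon between its nitrogen and its oxygen, sits on C3 in the step `CO[C:6]1=[C:3](c2ncco2)[CH2:2][C:9](=O)[O:8][CH2:1]1>>CO[C:6]([C:3](c1ncco1)=[CH2:2])=[CH2:1].O=[C:9]=[O:8]`. The step drawn here, read from left to right, is a retro-hetero-Diels-Alder loss of carbon dioxide from a 3,6-dihydro-2-pyranone to a diene. The reactant `CO[C:6]1=[C:3](c2ncco2)[CH2:2][C:9](=O)[O:8][CH2:1]1` is a six-membered lactone. Its ring runs through C6, C3, C2, C9, O8 and C1. C3 and C6 carry the ring's carbon-carbon double bond, C2 and C1 are methylene carbons, and C9 bears the carbonyl oxygen and is bonded to the ring oxygen O8. On the product side stand two molecules. One is the diene `[CH2:1]=[C:6](OC)[C:3](=[CH2:2])c1ncco1`, with C1 and C2 as its methylene ends and C6 and C3 as its inner carbons. The other is carbon dioxide, `O=[C:9]=[O:8]`, made up of C9, O8 and the former carbonyl oxygen. Two bonds break: C2-C9 and C1-O8. No new bond joins two atoms that stand unbonded on the reactant side. C2-C3 rises to a double bond, and C6-C1 rises to a double bond. C3-C6 drops to a single bond. O8-C9 rises to a double bond. Both levels are run on one set of geometries, from B3LYP-D3(BJ)/def2-SVP; by reaction energy is meant the difference between the separate, relaxed molecules of the two sides; electronic energies in the gas phase are used throughout. At B3LYP/def2-SVP this step's reaction energy is -4.5 kcal/mol; at B3LYP-D3(BJ)/def2-SVP it is 0.3 kcal/mol: the reaction energy shifts by +4.8 kcal/mol; the reaction energy's sign turns between the two levels. Over 492 counted steps of this class, the same change of level shifts the reaction energy by +4.3 kcal/mol in the median, by +3.6 kcal/mol to +5.9 kcal/mol in eight of ten; this step, one of those counted, lies inside that span. Given a further step of the class, the estimate of the reaction energy at B3LYP-D3(BJ)/def2-SVP is the value at B3LYP/def2-SVP plus 4.3 kcal/mol, with a margin of 1.6 kcal/mol, as far as that span reaches from the median; such a margin covers the move from one level to the other and says nothing of the error left at the second. Worked on this step, -4.5 kcal/mol plus 4.3 kcal/mol makes -0.2 kcal/mol; at B3LYP-D3(BJ)/def2-SVP the calculation gives 0.3 kcal/mol; the two values lie 0.5 kcal/mol apart, inside the margin.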